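`CC/[CH:4]=[CH:8]/C(=[OH+])[C:5](F)=[CH2:9]`

The bonds at stake are C9-C4, C9-C5 and C8-C4, in this reaction: `CC/[CH:4]=[CH:8]/C(=[OH+])[C:5](F)=[CH2:9]>>CC[C@H:4]1[CH2:9][C+:5](F)C(O)=[CH:8]1`.

As drawn, from left to right, this step is a Nazarov cyclisation.

What is the reactant? It is a cation, an open chain of carbon atoms with a protonated carbonyl group in its middle: the oxygen bears a hydrogen and the formal positive charge. Two carbon-carbon double bonds flank the carbonyl carbon. One of them is C8-C4, and C8, which bears one hydrogen, is bonded directly to the carbonyl carbon. The other is C9-C5, and C5 is bonded directly to the carbonyl carbon as well.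

What sits at the reacting atoms? C4, at one end of the unsaturated chain, bears an ethyl group and one hydrogen. C9, at the other end, is a methylene end with two hydrogens. The fluorine stands on C5, which carries no hydrogen.

Which bonds change in the step? C9-C4 forms and joins the two ends. C9-C5 drops to a single bond. C8-C4 drops to a single bond. No bond breaks, and every hydrogen stays on its atom, the one on oxygen included. One molecule goes in, one molecule comes out, and the drawn charge is the same on both sides.

What is new in the product? It has a five-membered ring of carbon atoms, closed by C9-C4. C4 is now a stereocentre, and the ethyl group stays on it. The formal positive charge stands on C5, beside the fluorine. The former carbonyl carbon bears a hydroxyl group and a double bond to C8.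

Barriers from the reactant at its lowest located minimum, in electronic energy, in the gas phase, on geometries optimised at B3LYP-D3(BJ)/def2-SVP.

From B3LYP-D3(BJ)/def2-SVP to B3LYP-D3(BJ)/def2-TZVP this step's barrier goes from 23.3 kcal/mol to 22.4 kcal/mol: by -0.9 kcal/mol.

In its class, 130 steps computed alike, the same change comes to -0.4 kcal/mol in the median and to between -1.5 kcal/mol and +0.2 kcal/mol in eight of ten: this step lies inside that span.

A small median move, -0.4 kcal/mol: what counts on a next step of this class computed alike is the allowance, 1.1 kcal/mol around the barrier at B3LYP-D3(BJ)/def2-SVP with the median added: it held in eight of ten or more of these steps.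

This step's own sum, 22.9 kcal/mol, misses its barrier at B3LYP-D3(BJ)/def2-TZVP by 0.5 kcal/mol: within the allowance; without the median added the miss is 0.9 kcal/mol; this step is one of the 130 steps counted.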